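What can be read off `[H]/N=[C:7]([O:5]C)/[C:4](C)=[CH:6]/C` without any calculation? C7 carries the imine nitrogen, the methoxy oxygen O5 and the carbon C4. C4 bears a methyl group and is doubly bonded to C6, which carries a hydrogen and a second methyl group. In the product `C[O:5][CH:6](C)[C:4](C)=[C:7]=N` the methoxy group sits on C6. The bond C6-O5 forms and the bond O5-C7 breaks. C6-C4 drops to a single bond, and C4-C7 rises to a double bond next to the carbon-nitrogen double bond. The reacting atoms O5, C7, C4 and C6 make a ring of four atoms at the transition state.

What would one expect from that alone? The forecaster reasoned that a small cyclic arrangement with poor overlap should cost a good deal of energy. It reasoned that the oxygen lone pairs, the imine nitrogen and the methyl groups would ease the shift only in part, and it guessed a barrier typical of four-centre shifts. The forecaster thought the cumulated product would lie above the conjugated reactant, so that the transition state should be late. It expected O5-C7 to weaken first, since the oxygen would have to leave C7 before it could reach C6. The forecaster pictured a single continuous passage with no intermediate.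

Before any of this can be checked, two conventions have to be known. For the energies, barriers are counted from the minimum at the reactant end of the path; unless something else is named they are given in electronic energy, in the gas phase, at B3LYP-D3(BJ)/def2-SVP. For the bonds, bond orders are Wiberg bond orders in the IAO basis.

Where do the two bonds to oxygen stand on the way up, and what has been paid there? In the computed path, 27% into the stretch of the path in which the bonds change, the electronic energy at B3LYP-D3(BJ)/def2-SVP in the gas phase stands at 57.3 kcal/mol above the minimum at the reactant end of the path; C6-O5 is 2.07 Å long (bond order 0.15), O5-C7 is 1.55 Å long (0.81).

The next thing to know is the height of the top. The path's own level gives a 68.9 kcal/mol barrier in electronic energy above the minimum at the reactant end of the path at B3LYP-D3(BJ)/def2-SVP in the gas phase. A second level on the same geometry gives a 71.2 kcal/mol barrier in electronic energy above the minimum at the reactant end of the path at ωB97M-V/def2-TZVP//B3LYP-D3(BJ)/def2-SVP in the gas phase. On the height, then, the blind forecast of 45.0 kcal/mol for the barrier in electronic energy above the minimum at the reactant end of the path at B3LYP-D3(BJ)/def2-SVP in the gas phase was 23.9 kcal/mol too low.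

Where along the bond changes does that top lie? The transition state lies at 49% of the stretch of the path in which the bonds change. As to its position, the blind forecast that the transition state would be late does not hold: judged by how far the bond changes have come, the transition state is central.

Which of the two bonds to oxygen moves first? C6-O5 reaches half of its change at 49% of the stretch of the path in which the bonds change, and O5-C7 reaches half of its change at 50% of that stretch. The blind forecast that O5-C7 would change before C6-O5 along the path stays open: the calculation does not settle it.

Is there any halt on the way? Concerning the shape of the path, the forecast that the path would run in one stage holds: the path runs in one stage.

What remains is to look at the oxygen on the product side of the top, where its old and new partners can be compared again. There, 76% into the stretch of the path in which the bonds change, the electronic energy at B3LYP-D3(BJ)/def2-SVP in the gas phase stands at 53.8 kcal/mol above the minimum at the reactant end of the path; C6-O5 is 1.60 Å long (bond order 0.82), O5-C7 is 1.97 Å long (0.20).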